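I start at the reactant end, with two separate molecules and every bond still as drawn. The reaction is `C[N+:9](=[CH2:4])[CH2-:2].CC(=O)OC[C:8]#[C:6]C>>CC(=O)OC[C:8]1=[C:6](C)[CH2:4][N:9](C)[CH2:2]1`.

The step drawn here, read from left to right, is a 1,3-dipolar cycloaddition of an azomethine ylide to an alkyne.

I take the left partner, `[CH2:4]=[N+:9]([CH2-:2])C`. N9 carries a methyl group and the positive charge. C4 is a methylene end, double-bonded to N9. C2 is the other methylene end, single-bonded to N9, and it carries the negative charge. That gives me a chain of three atoms: C2, N9, C4. Both ends of that chain are open to a new bond.

Now the right partner, `C[C:6]#[C:8]COC(C)=O`. C6 and C8 are the two carbons of the triple bond. C6 bears a methyl group. C8 bears a methylene that leads on to the ester group. The ester group stays as it is in the drawing.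

Next I compare the two sides of the arrow. The right side is `CC(=O)OC[C:8]1=[C:6](C)[CH2:4][N:9](C)[CH2:2]1`. Two bonds form: C4-C6 and C2-C8. They close a ring of five atoms, and I count them off: C2, N9, C4, C6, C8. C4-N9 drops to a single bond. C6-C8 is triple on the left and double on the right. The methyl group on N9 stays on N9. That settles what the drawing tells me. The rest has to come from the calculation.

I need energies and bond orders now, and I fix their meaning. Energies are given in electronic energy at B3LYP-D3(BJ)/def2-SVP in the gas phase and a barrier is counted from the complex of the two partners, unless something else is named. Also, by bond order is meant the Wiberg bond order in the IAO basis.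

Where does the transition state lie? The transition state lies at 28% of the stretch of the path in which the bonds change.

I look there at the pairs C4, C6 and C2, C8. The point at 28% of the stretch of the path in which the bonds change has an electronic energy at B3LYP-D3(BJ)/def2-SVP in the gas phase of 4.9 kcal/mol above the complex of the two partners, with 2.51 Å for C4-C6 (bond order 0.19), 2.55 Å for C2-C8 (0.18).

How high is the barrier? The calculation finds a barrier of 4.9 kcal/mol above the complex of the two partners, in electronic energy at B3LYP-D3(BJ)/def2-SVP in the gas phase. Beside it stands a barrier of 5.2 kcal/mol above the complex of the two partners, in electronic energy at ωB97M-V/def2-TZVP//B3LYP-D3(BJ)/def2-SVP in the gas phase.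

How far have the bond changes come at the transition state? Judged by how far the bond changes have come at the transition state, 18% on average (under 40% early, over 60% late), the transition state is early; the per cent of the stretch says where it lies on the way, which is another measure. Along the path the bonds change in one stage.

I move on along the path and stay with the same two pairs, C4, C6 and C2, C8. The point at 74% of the stretch of the path in which the bonds change has an electronic energy at B3LYP-D3(BJ)/def2-SVP in the gas phase of 27.7 kcal/mol below the complex of the two partners, with 1.83 Å for C4-C6 (bond order 0.82), 1.95 Å for C2-C8 (0.76).

At 74% of that stretch the path is not yet at its end: the energy there lies 49.7 kcal/mol above the minimum at the product end of the path. The step has a -77.4 kcal/mol reaction energy between the minima at the two ends of the path, in electronic energy at B3LYP-D3(BJ)/def2-SVP in the gas phase.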